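Student: What happens in this step, and how far does its barrier depend on the kind of calculation?

Tutor: Let us begin with the groups on the reacting atoms, as drawn. One molecule is `CC(=O)/[CH:3]=[N+:4](/C)[O-:8]`. Its carbon C3 carries one hydrogen and an acetyl group, whose carbonyl carbon is joined directly to C3, and C3 is double-bonded to N4. That nitrogen bears a methyl group and the oxygen O8; the nitrogen has a formal positive charge and O8 a formal negative charge. The other molecule is `C[C:1]#[C:2]Br`. Its two triple-bonded carbons differ in what they carry: C1 bears a methyl group and C2 bears a bromine atom. The whole reaction is drawn as `CC(=O)/[CH:3]=[N+:4](/C)[O-:8].C[C:1]#[C:2]Br>>CC(=O)[C@H:3]1[N:4](C)[O:8][C:1](C)=[C:2]1Br`. The step drawn here, read from left to right, is a 1,3-dipolar cycloaddition of a nitrone to an alkyne. Now trace the labelled atoms. C2, the carbon with the bromine atom, meets C3, the carbon with the acetyl group, and C3-C2 is a new bond. O8, the negatively charged oxygen, meets C1, the carbon with the methyl group, and O8-C1 is the other new bond. Two bonds form, then. C3-N4 drops to a single bond, and C2-C1 goes from a triple bond to a double bond. N4-O8 is drawn as a single bond on both sides of the arrow. The formal charges on N4 and O8 are absent from the drawn product. In `CC(=O)[C@@H:3]1[C:2](Br)=[C:1](C)[O:8][N:4]1C` the new ring runs through C3, N4, O8, C1 and C2; C3 is a stereocentre bearing its hydrogen and acetyl group, and the double bond between C1 and C2 carries the methyl group and the bromine atom.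

Gas phase, electronic energies, barriers from the separated molecules; the geometries come from B3LYP-D3(BJ)/def2-SVP. From M06-2X/def2-TZVP to ωB97M-V/def2-TZVP this step's barrier goes from 14.2 kcal/mol to 12.3 kcal/mol: by -1.9 kcal/mol. For that change the class's median is -1.2 kcal/mol over 194 steps computed alike; eight of ten lie between -1.9 kcal/mol and -0.8 kcal/mol; this step lies at the lower edge of that span. A next step of this class computed alike: its barrier at M06-2X/def2-TZVP plus the class's median, give or take 0.7 kcal/mol, is what to expect at ωB97M-V/def2-TZVP: it held in eight of ten or more of these steps. On this step itself 14.2 kcal/mol with the median added gives 13.0 kcal/mol, 0.7 kcal/mol from the 12.3 kcal/mol at ωB97M-V/def2-TZVP: within that allowance; with nothing added the two barriers lie 1.9 kcal/mol apart; this step is one of the 194 steps counted.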